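You have a positively charged nitrogen carrying an oxygen, and you swap one group two bonds away from that oxygen: how far does this move the barrier for carrying the oxygen across to carbon?

Start with the structures. Here is the 2-fluorophenyl member, as a reaction: `C[N+:4](C)([C@@H:7](c1ccccc1F)[CH:5]=[CH2:8])[O-:2]>>C[N:4](C)[O:2][CH2:8]/[CH:5]=[CH:7]/c1ccccc1F`. N4 carries two methyl groups, the negatively charged O2 and C7. C7 carries a hydrogen, the fluorinated ring and the alkene carbons C5 and C8. Now read across the arrow. C8-O2 forms and C7-N4 breaks. C8-C5 drops to a single bond and C5-C7 rises to a double bond. The oxygen stays on the nitrogen and ends up on C8 as well.

Here is the partner, the isopropyl member: `[CH2:8]=[CH:5][C@@H:7](C(C)C)[N+:4](C)(C)[O-:2]`. Where do the two differ? Only in the group on C7, and C7 is itself a reacting atom, one that loses a bond. Two things are open for you. How do the two barriers compare? And what differs at the transition state, bond by bond?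

Take the energies first. Unless the sentence names something else, read every energy as electronic energy at ωB97M-V/def2-TZVP on geometries from B3LYP-D3(BJ)/def2-SVP in the gas phase and every barrier as measured from the reactant at its lowest located minimum. Now the barriers. Going from the isopropyl member to the 2-fluorophenyl member lowers the barrier in electronic energy above the reactant at its lowest located minimum at ωB97M-V/def2-TZVP//B3LYP-D3(BJ)/def2-SVP in the gas phase by 4.4 kcal/mol, from 20.1 kcal/mol to 15.7 kcal/mol.

Next, look at each member's transition state. The group stands on C7, and C7 is the carbon that parts from N4. How long is the breaking bond? In the calculation, C7-N4 at the transition state of the isopropyl member, 2.09 Å, is longer than that bond at the transition state of the 2-fluorophenyl member, 2.00 Å. Now go to the other end of the chain, where the new bond forms. How long is that one? The optimised structures show that C8-O2 at the transition state of the 2-fluorophenyl member, 2.65 Å, is longer than that bond at the transition state of the isopropyl member, 2.37 Å.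

How far have the bonds come by then? You need a scale for that: bond orders are Wiberg bond orders in the IAO basis, at B3LYP-D3(BJ)/def2-SVP. With that scale in hand, the mean share of their change in bond order that the two forming and breaking bonds have made at the transition state of the 2-fluorophenyl member, 25%, is smaller than that at the transition state of the isopropyl member, 37%. Within each member, which of the two has come further? At the transition state of the isopropyl member, C7-N4 is further along than C8-O2, and at the transition state of the 2-fluorophenyl member, C7-N4 is further along than C8-O2. As for the place on the path, the transition state is early in both members.

How evenly do the two bonds change? Computed, the synchronicity at the transition state of the isopropyl member, 0.58, is larger than that at the transition state of the 2-fluorophenyl member, 0.36. And where does each member end up? For the two products, the reaction energy in electronic energy between the reactant and the product, each at its lowest located minimum at ωB97M-V/def2-TZVP//B3LYP-D3(BJ)/def2-SVP in the gas phase for the 2-fluorophenyl member, -13.4 kcal/mol, is higher than that for the isopropyl member, -14.5 kcal/mol.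

Which distance at the transition state goes with the lower barrier in this pair?

In this pair the lower barrier in electronic energy above the reactant at its lowest located minimum at ωB97M-V/def2-TZVP//B3LYP-D3(BJ)/def2-SVP in the gas phase goes with the shorter C7-N4 distance at the transition state.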